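Here are the structures the forecaster saw: `COc1cccc([CH:1]=[CH2:9])c1.FC(F)(F)[C:4](=[O:3])[O:2][OH:7]>>COc1cccc([C@H:1]2[CH2:9][O:7]2)c1.FC(F)(F)[C:4]([OH:3])=[O:2]`. The forecaster thought at once of a weak peroxide link and of an oxygen ready to be transferred. As drawn, from left to right, this step is an epoxidation of an alkene by a peracid (the Prilezhaev reaction). Partner A is `[CH2:9]=[CH:1]c1cccc(OC)c1`, which bears C1 and C9, and partner B is `[O:3]=[C:4]([O:2][OH:7])C(F)(F)F`, which bears O2, O3, C4, O7 and H7.

I read the bonds off the drawing and commit to them. O7 has to end up on both vinyl carbons: C9-O7 forms and C1-O7 forms. The new ring in the product holds three atoms. O7-O2 breaks. O7-H7 breaks, and H7-O3 forms. In partner B, O2-C4 rises to a double bond and C4-O3 drops to a single bond. In partner A, C9-C1 drops to a single bond. That is my map of the step.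

I retell the forecaster's line next. The forecaster reasoned that the trifluoromethyl group would make partner B strongly electrophilic. It argued that the same group would weaken the peroxide link. The forecaster concluded that the barrier above the complex would be low. It thought the ring would stabilise partial cationic character at C1. The forecaster inferred that C9-O7 would be the shorter and more developed of the two forming bonds. The forecaster reasoned that a reactive peracid and a strongly exothermic step should place the transition state early. The forming bonds should still be long at that point. The forecaster expected H7 to have moved only a short way and to stay closer to O7 than to O3. It guessed one value each for the barrier, for C9-O7 and for H7-O3.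

Now I turn to the calculation and take the forming bond at the methylene end. The optimised structure has a C9-O7 distance of 2.05 Å at the transition state. The forecast of 2.05 Å for C9-O7 came out exactly right, which counts as a hit. Next I compare the two carbons. C9-O7 at the transition state, 2.05 Å, is shorter than C1-O7, 2.44 Å.

On to the proton. The saddle point shows an H7-O3 distance of 1.84 Å at the transition state. The forecast of 1.50 Å for H7-O3 came out 0.34 Å too short. The old bond to O7 comes with an O7-H7 distance of 0.99 Å at the reactant end of the path and an O7-H7 distance of 0.99 Å at the transition state. In the peroxide link I find an O7-O2 distance of 1.43 Å at the reactant end of the path and an O7-O2 distance of 1.77 Å at the transition state.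

I want numbers on the bonding next. Charges are IAO charges and bond orders are Wiberg bond orders in the IAO basis, at B3LYP-D3(BJ)/def2-SVP. The bond order of C9-O7 at the transition state, 0.31, is larger than that of C1-O7, 0.15. The bond order of O7-H7 at the transition state, 0.78, is larger than that of O7-O2, 0.56. For three other bonds on my map I note a bond order of 1.56 for C9-C1 at the transition state, a bond order of 1.31 for O2-C4 and a bond order of 1.64 for C4-O3.

How far has each bond come? O7-O2 stands at 42% of its change in bond order, and C9-O7 stands at 32% of its change in bond order. C1-O7 stands at 15% of its change in bond order, H7-O3 stands at 11% of its change in bond order and O7-H7 stands at 1% of its change in bond order. On average the several forming and breaking bonds stand at 20% of their change in bond order. The blind forecast that the transition state would be early holds: the saddle point is early. The path runs in two stages through a single transition state, with no minimum between them.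

Next, the electrons. The gap from the HOMO of partner A to the LUMO of partner B at B3LYP-D3(BJ)/def2-SVP, 4.3 eV, is smaller than the gap from the HOMO of partner B to the LUMO of partner A at B3LYP-D3(BJ)/def2-SVP, 7.6 eV. At the saddle point I count the charge on each partner. Partner A has given up 0.31 e of charge at the transition state, and partner B has taken up 0.31 e of charge at the transition state.

Energy comes last. Unless something else is named, barriers are counted from the complex of the two partners and given in electronic energy, in the gas phase, at PBE0-D3(BJ)/def2-TZVP//B3LYP-D3(BJ)/def2-SVP. I split the climb into its parts. The 1.7 kcal/mol of electronic energy to distort partner A, the 20.5 kcal/mol of electronic energy to distort partner B and the electronic interaction energy of -18.5 kcal/mol between them add up to the barrier of 3.7 kcal/mol in electronic energy above the separated molecules at B3LYP-D3(BJ)/def2-SVP in the gas phase. For the whole step the calculation gives a reaction energy of -58.5 kcal/mol at PBE0-D3(BJ)/def2-TZVP//B3LYP-D3(BJ)/def2-SVP in the gas phase, in electronic energy, between the minima at the two ends of the path. Now the number I have been heading for. The climb comes out as a 16.7 kcal/mol barrier at PBE0-D3(BJ)/def2-TZVP//B3LYP-D3(BJ)/def2-SVP in the gas phase, in electronic energy, above the complex of the two partners. The blind forecast of 12.0 kcal/mol for the barrier in electronic energy above the complex of the two partners at PBE0-D3(BJ)/def2-TZVP//B3LYP-D3(BJ)/def2-SVP in the gas phase came out 4.7 kcal/mol too low.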